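`[N-:7]=[N+:4]=[O:6].CC(C)C[CH:3]=[CH2:5]>>CC(C)C[C@H:3]1[O:6][N:4]=[N:7][CH2:5]1`

`[N-:7]=[N+:4]=[O:6].C[Si](C)(C)O[CH:3]=[CH2:5]>>C[Si](C)(C)O[C@@H:3]1[O:6][N:4]=[N:7][CH2:5]1`

The pair shown is made of two reactions of a single class: from left to right as drawn, a 1,3-dipolar cycloaddition of nitrous oxide to an alkene each time.

One thing separates the two drawings: the group on C3, an isobutyl group in the isobutyl member and a trimethylsiloxy group in the trimethylsiloxy member. Left-hand side, both members: two separate molecules. Nitrous oxide is the chain N7, N4, O6, with a formal plus charge on the central N4 and a formal minus charge on N7. The alkene has its double bond C3-C5, with C5 as the terminal methylene carbon. Right-hand side, both members: one neutral molecule holding a five-membered ring, in the sequence C3, O6, N4, N7, C5. The new bonds are O6-C3 and N7-C5, and these two close the ring. C3-C5 drops to a single bond, and O6-N4 drops to a single bond. The formal charges are gone as well. The changed group is attached directly to C3, an atom whose bonds change, on both sides of the arrow. In the isobutyl member a carbon of the group is the atom bonded to C3; in the trimethylsiloxy member an oxygen is. On the right-hand side of that member, C3 carries this oxygen as well as O6.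

Both reaction energies are defined alike: the difference between the separate, relaxed molecules of the two sides, with the left-hand side subtracted; the level B3LYP-D3(BJ)/def2-SVP and electronic energy are common to the four reaction energies; reactants and products keep their gas-phase structures, and the solvent model is applied to these in a single-point calculation; two reaction energies within 1.0 kcal/mol of each other are too close to call; otherwise the more negative one is named as the lower.

In the gas phase, -9.2 kcal/mol is computed as the reaction energy of the isobutyl member, -12.5 kcal/mol as that of the trimethylsiloxy member: a difference of 3.3 kcal/mol, and the trimethylsiloxy member lies lower.

Taken in a conductor-like polarizable continuum model of acetonitrile, the reaction energy is -12.2 kcal/mol in the isobutyl member's case and -13.7 kcal/mol in the trimethylsiloxy member's; the difference comes to 1.5 kcal/mol, and the lower value belongs to the trimethylsiloxy member.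

Run the trimethylsiloxy member's reaction forwards and the isobutyl member's backwards, on paper: the energy of that exchange is the trimethylsiloxy member's reaction energy less the isobutyl member's.

The isobutyl member's reaction energy shifts by -3.0 kcal/mol between the gas phase and the conductor-like model of acetonitrile; the trimethylsiloxy member's shifts by -1.2 kcal/mol; the difference reads -3.3 kcal/mol in the gas phase and -1.5 kcal/mol in the conductor-like model of acetonitrile and so changes by 1.8 kcal/mol.

Within the class (104 counted pairs from 119 reactions), by size, reaction energies shift by 1.8 kcal/mol in the median and differences change by 0.6 kcal/mol; eight in ten differences change by no more than 1.3 kcal/mol; for the 76 pairs that can be ranked in the gas phase, the ranking in the conductor-like model of acetonitrile is the same in 65, reversed in 1 and too close to call in 10; that count includes this pair.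

Looking ahead to the next pair of this class, carry the difference in the gas phase over unchanged; eight times out of ten the difference in the conductor-like model of acetonitrile lies within 1.3 kcal/mol of that; in 65 of the 76 ranked pairs the lower member stays the same; the 0.6 kcal/mol of a difference compares with 1.8 kcal/mol for a reaction energy on its own: at least double; the accuracy of the continuum model is not what these counts test.

Carried over unchanged, this pair's difference would be off by 1.8 kcal/mol, outside the 1.3 kcal/mol allowed; in the gas phase as in the conductor-like model of acetonitrile, the lower reaction energy belongs to the trimethylsiloxy member.

How often such an estimate holds was counted on some computed cases of the class; for further cases it may hold less often.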